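In `[CH:5]#[N+:1][CH2-:4].C/[N:2]=[CH:3]/CC(F)(F)F>>C[N:2]1[CH2:4][N:1]=[CH:5][C@@H:3]1CC(F)(F)F`, the bonds to be made are C5-C3 and C4-N2. Neither exists on the left, and both stand in the drawing on the right. No bond is drawn as breaking outright, yet C3-N2 drops to a single bond and C5-N1 goes from a triple to a double bond. Read atom by atom, `[CH:5]#[N+:1][CH2-:4]` is a chain of three heavy atoms: C5 is a terminal carbon with one hydrogen, N1 carries the formal positive charge, and C4 is a methylene end with the formal negative charge. In `C/[N:2]=[CH:3]/CC(F)(F)F`, N2 carries a methyl group, while C3 carries one hydrogen and a methylene linked to the trifluoromethyl group. The two ends of the chain thus join the two ends of the double bond between C3 and N2. The ring of `CN1CN=C[C@@H]1CC(F)(F)F` has five members, and the molecule carries no formal charges.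

The step drawn here, read from left to right, is a 1,3-dipolar cycloaddition of a nitrile ylide to an imine.

Two questions stand open. How high is the saddle point between the two sides, and what becomes of that height when the same geometries are taken to other levels?

Unless something else is named, an energy here is an electronic energy at ωB97M-V/def2-TZVP on geometries from B3LYP-D3(BJ)/def2-SVP in the gas phase, and a barrier is counted from the separated molecules. The calculation arrives at a barrier of 6.3 kcal/mol in electronic energy above the separated molecules at ωB97M-V/def2-TZVP//B3LYP-D3(BJ)/def2-SVP in the gas phase. Three further levels stand beside that value. On the geometries optimised at B3LYP-D3(BJ)/def2-SVP, the saddle point's and those of the minima on both sides, the barrier in electronic energy above the separated molecules in the gas phase comes to 3.5 kcal/mol at B3LYP-D3(BJ)/def2-SVP, 2.0 kcal/mol at B3LYP-D3(BJ)/6-31G(d), 6.4 kcal/mol at M06-2X/def2-TZVP and 6.3 kcal/mol at ωB97M-V/def2-TZVP. How large is each shift against the level that supplied the geometries? Set against B3LYP-D3(BJ)/def2-SVP, B3LYP-D3(BJ)/6-31G(d)//B3LYP-D3(BJ)/def2-SVP lowers the barrier, counted from the separated molecules, by 1.5 kcal/mol, both in electronic energy in the gas phase. In the remaining comparison, set against B3LYP-D3(BJ)/def2-SVP, M06-2X/def2-TZVP//B3LYP-D3(BJ)/def2-SVP raises the barrier, counted from the separated molecules, by 2.9 kcal/mol, both in electronic energy in the gas phase.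

Where does the step lead? The step shows a -60.8 kcal/mol reaction energy in electronic energy between the minima at the two ends of the path at ωB97M-V/def2-TZVP//B3LYP-D3(BJ)/def2-SVP in the gas phase. The calculation also gives a -54.6 kcal/mol reaction energy in electronic energy between the minima at the two ends of the path at B3LYP-D3(BJ)/def2-SVP in the gas phase.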